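`C[N+:7](C)([CH2:4][CH3:2])[CH-:9][c:3]1ccccn1`

H2-C9 forms, H2-C2 breaks and C4-N7 breaks in the reaction as drawn: `C[N+:7](C)([CH2:4][CH3:2])[CH-:9][c:3]1ccccn1>>[CH2:2]=[CH2:4].C[N:7](C)[CH2:9][c:3]1ccccn1`. The step drawn here, read from left to right, is an alpha',beta elimination of a free ammonium ylide over five centres, the ylide carbon taking the beta hydrogen, giving an alkene and a tertiary amine. The left side is one molecule, the ylide, with a formal positive charge on N7 and a formal negative charge on C9, and these two atoms are bonded to each other. N7 carries four carbon groups: two methyl groups, the ethyl group through C4, and C9. C4 bears two hydrogens and is bonded to C2, the end carbon of the ethyl group, which bears three hydrogens, H2 among them. C9 bears one hydrogen and is bonded to C3, a carbon of a pyridine ring that stands next to the ring nitrogen. The right side has two neutral molecules. One is ethene, made up of C2 and C4 with two hydrogens on each, and C2-C4 rises to a double bond. The other is the amine, in which N7 carries the two methyl groups and C9, and C9 is a methylene carbon between N7 and C3. H2 passes from C2 to C9. The comparison is of electronic energies in the gas phase; the two levels differ in how the energy is computed, not in the structures: the geometries are those of B3LYP-D3(BJ)/def2-SVP; by reaction energy is meant the difference between the separate, relaxed molecules of the two sides. This step's reaction energy reads -20.9 kcal/mol at B3LYP/def2-SVP and -13.3 kcal/mol at B3LYP-D3(BJ)/def2-SVP, a shift of +7.6 kcal/mol. Over 34 counted steps of this class, the same change of level shifts the reaction energy by +7.7 kcal/mol in the median, by +6.8 kcal/mol to +7.9 kcal/mol in eight of ten; this step is among those counted and lies inside that span. Given a further step of the class, the reaction energy at B3LYP-D3(BJ)/def2-SVP is estimated as the one at B3LYP/def2-SVP plus 7.7 kcal/mol, with a margin of 0.9 kcal/mol, as far as that span reaches from the median; such a margin covers the move from one level to the other and says nothing of the error left at the second. For this step the rule yields -20.9 kcal/mol plus 7.7 kcal/mol, that is -13.2 kcal/mol; the calculation at B3LYP-D3(BJ)/def2-SVP has -13.3 kcal/mol, a gap of 0.1 kcal/mol, inside the margin.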